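I start at the reactant end and read the structures. The step as drawn is `C[C:8]#[N+:3][CH2-:9].CCC[C:6]#[N:7]>>CCC[C:6]1=[N:7][CH2:9][N:3]=[C:8]1C`. As drawn, from left to right, this step is a 1,3-dipolar cycloaddition of a nitrile ylide to a nitrile.

I take the left partner. It is a chain of four heavy atoms: a methyl group on C8, C8 triply bonded to N3, N3 singly bonded to C9. N3 carries the positive formal charge. C9 is a methylene end with the negative formal charge. The partner as a whole is neutral. Good, I have that.

Now the right partner. It has a propyl group on C6, and C6 is triply bonded to N7. It carries no formal charges.

Next the product. I walk round the ring: C6, N7, C9, N3, C8, and back to C6. That is five atoms, so a five-membered ring. C8 still holds its methyl group. C6 still holds its propyl group. The product has no formal charges.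

I commit to the bookkeeping. Two bonds must form: C8-C6 and C9-N7. C6-N7 is a triple bond on the left of the arrow and a double bond in the ring, and so is C8-N3. C9-N3 is drawn single on both sides. I settle that and turn to the path.

I fix two conventions. The bond orders are of Wiberg's kind, in the IAO basis. Also, unless something else is named, an energy here is an electronic energy at B3LYP-D3(BJ)/def2-SVP in the gas phase, and a barrier is counted from the complex of the two partners.

The pairs to watch are C8 with C6 and C9 with N7. At 2% of the stretch of the path in which the bonds change the electronic energy at B3LYP-D3(BJ)/def2-SVP in the gas phase is 7.7 kcal/mol above the complex of the two partners, with C8-C6 at 2.63 Å (bond order 0.07), C9-N7 at 2.81 Å (0.04).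

Now the top of the climb. Where does the transition state lie? The transition state lies at 39% of the stretch of the path in which the bonds change.

How high does it stand? The calculation finds a barrier in electronic energy above the complex of the two partners at B3LYP-D3(BJ)/def2-SVP in the gas phase that comes to 12.9 kcal/mol. Right beside it I put a barrier in electronic energy above the complex of the two partners at ωB97M-V/def2-TZVP//B3LYP-D3(BJ)/def2-SVP in the gas phase that comes to 14.6 kcal/mol.

How much of their change in bond order have C8-C6 and C9-N7 made at the transition state? The two forming bonds have made 24% of their change in bond order at the transition state, on average: by that measure (under 40% early, over 60% late) it is early; where it lies on the way, in per cent of the stretch, is another measure.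

As for the profile, the path runs in one stage.

I pass the transition state and look at C8-C6 and C9-N7 again. At 97% of the stretch of the path in which the bonds change the electronic energy at B3LYP-D3(BJ)/def2-SVP in the gas phase is 41.0 kcal/mol below the complex of the two partners, with C8-C6 at 1.60 Å (bond order 0.97), C9-N7 at 1.59 Å (0.94). At 97% of that stretch the path is not yet at its end: the energy there lies 13.4 kcal/mol above the minimum at the product end of the path. The step as a whole has a reaction energy of -54.4 kcal/mol in electronic energy between the minima at the two ends of the path at B3LYP-D3(BJ)/def2-SVP in the gas phase.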